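`N[C:1](=O)[N+:4]([O-:8])=[C:2](N)N`

C1-O8 and C1-N4 are the two bonds in question in this reaction: `N[C:1](=O)[N+:4]([O-:8])=[C:2](N)N>>N[C:1](=O)[O:8][N:4]=[C:2](N)N`. Sorted by what happens to the bonds, this step stands with steps that start from one molecule, from a public data set, recomputed at one level, in which likewise a carbon-oxygen bond forms and a carbon-nitrogen bond breaks. The class takes in which changing bonds share an atom and leaves out all else in a structure; in size the members go up to 10 non-hydrogen atoms.

What is the starting molecule? It is a single open-chain molecule of eight non-hydrogen atoms: two carbons, four nitrogens and two oxygens. N4 stands at its centre, with three neighbours: C1, O8 and C2, the last joined by a double bond. N4 bears a formal positive charge. O8 is attached to N4 alone and bears a formal negative charge, so the molecule is neutral overall.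

What sits on the two carbons? C1 is a carbonyl carbon: beside N4 it holds a doubly bonded oxygen and an amino group. C2 holds two amino groups beside N4.

Which atoms take part in the exchange of bonds? C1 and O8 are both bonded to N4, so the new bond joins two neighbours of the same nitrogen. C1-N4 breaks and C1-O8 forms in the same step, and the two bonds share C1.

What is new in the product? O8 now links C1 and N4, with a single bond to each. C1 bears O8 in place of N4, and N4 bears O8 and C2 alone. The product is drawn free of formal charges.

B3LYP-D3(BJ)/def2-SVP, gas phase, for energies, geometries and harmonic frequencies alike; in this class one molecule passes through the saddle point, and both barriers count from the minimum at the reactant end of the path. No vibration is ever at rest; what all of them keep at absolute zero is the zero-point energy, and its change enters the barrier. -1.2 kcal/mol: that is the correction of this step, whose barrier is 41.7 kcal/mol in electronic energy and 40.5 kcal/mol with zero-point energy.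

-2.1 kcal/mol is the median correction over 137 of the class's steps, and -2.7 kcal/mol to -0.9 kcal/mol holds four in five of them; the step told here lies inside that range. A margin of 1.2 kcal/mol around the electronic barrier less 2.1 kcal/mol took in at least four in five of these steps: keep it for a further step. The rule's answer for this step is 39.6 kcal/mol, the calculated barrier 40.5 kcal/mol; they part by 0.9 kcal/mol: inside the margin.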